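`C[C:5](=O)[C:3]1(c2ccoc2)[CH:6]=[CH:9][CH:2]=[CH:4]1>>C[C:5](=O)[C@@H:6]1[C:3](c2ccoc2)=[CH:4][CH:2]=[CH:9]1`

`COC(=O)C[C:3]1([C:5](C)=O)[CH:6]=[CH:9][CH:2]=[CH:4]1>>COC(=O)C[C:3]1=[CH:4][CH:2]=[CH:9][C@@H:6]1[C:5](C)=O`

The two reactions shown share their class: either one, taken from left to right as drawn, is a [1,5]-sigmatropic shift of an acyl group around a cyclopentadiene ring.

The single change between the two structures is one substituent on C3: a 3-furyl group in the 3-furyl member, a (methoxycarbonyl)methyl group in the (methoxycarbonyl)methyl member. On the left-hand side of each reaction stands a cyclopentadiene whose ring atom C3 carries this group and an acetyl group, bonded through its carbonyl carbon C5; the ring double bonds are C6-C9 and C2-C4. On the right-hand side stands an isomer with the acetyl group on C6 and the ring double bonds C3-C4 and C9-C2. For both members, C5-C6 forms and C5-C3 breaks. C3-C4 rises to a double bond, as does C9-C2; C6-C9 drops to a single bond, as does C2-C4. The varied group stands on C3 on both sides, and C3 is an atom whose bonds change. On the left-hand side it shares C3 with the acetyl group; on the right-hand side its carbon neighbour C3 is next to C6, the atom bearing the acetyl group. The 3-furyl member joins C3 to a carbon of the furan ring; the (methoxycarbonyl)methyl member joins C3 to a methylene carbon, which bears the ester group.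

Either member's reaction energy is a difference between the reactant and the product, each at its lowest located minimum: right-hand side less left-hand side; which member has the lower, that is the more negative, reaction energy is said only for differences above 1.0 kcal/mol; the reaction energies compared are electronic ones, from the single level B3LYP-D3(BJ)/def2-SVP; the structures of reactants and products were optimised once, in the gas phase, and both media use them.

For the reaction energy in the gas phase the calculation returns -10.9 kcal/mol for the 3-furyl member and -1.3 kcal/mol for the (methoxycarbonyl)methyl member; the difference comes to 9.6 kcal/mol, and the lower value belongs to the 3-furyl member.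

The 3-furyl member has a reaction energy of -10.8 kcal/mol in a conductor-like polarizable continuum model of toluene, the (methoxycarbonyl)methyl member one of -1.8 kcal/mol; the 3-furyl member's reaction energy is the lower of the two, by 9.0 kcal/mol.

The difference, the (methoxycarbonyl)methyl member's reaction energy less the 3-furyl member's, is itself a reaction energy: that of a formal exchange, the (methoxycarbonyl)methyl member's reaction run forwards and the 3-furyl member's run backwards.

The shifts from the gas phase to the conductor-like model of toluene are +0.1 kcal/mol (the 3-furyl member) and -0.5 kcal/mol (the (methoxycarbonyl)methyl member); the difference was +9.6 kcal/mol and becomes +9.0 kcal/mol: a change of 0.6 kcal/mol.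

For this class the count runs over 126 pairs, which draw on 121 reactions: this change of medium shifts a reaction energy by 0.2 kcal/mol and the difference within a pair by 0.1 kcal/mol, median sizes; in eight pairs out of ten the difference changes by at most 0.3 kcal/mol; a lower member can be named in the gas phase in 60 pairs: in the conductor-like model of toluene the same member is lower in 56, the other in none, and the call is too close in 4; that count includes this pair.

In the case of one more pair from this class, estimate the difference in the conductor-like model of toluene by the one in the gas phase; eight times out of ten the two lie within 0.3 kcal/mol; the lower member stays the lower in 56 of 60 pairs that can be ranked; for a single reaction energy the median shift is 0.2 kcal/mol, two times the difference's 0.1 kcal/mol or more; the counts compare one setting with the other and give no verdict on the continuum model.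

This pair: a change of 0.6 kcal/mol in the difference, outside the 0.3 kcal/mol that covers eight pairs in ten; the 3-furyl member stays the lower member, in the gas phase and in the conductor-like model of toluene.

How often such an estimate holds was counted on some computed cases of the class; for further cases it may hold less often.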